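`CC(C)c1ccc(-[c:8]2[n:5][s:6][c:4](=O)[o:9]2)cc1`

Notes to self on this step, structures only for now. C8 carries a benzene ring, and that benzene ring has an isopropyl group para to C8. C4 carries an exocyclic carbonyl oxygen. N5, S6 and O9 carry no substituent, and none of the five ring atoms bears a hydrogen. The reaction as drawn: `CC(C)c1ccc(-[c:8]2[n:5][s:6][c:4](=O)[o:9]2)cc1>>CC(C)c1ccc([C:8]#[N+:5][S-:6])cc1.O=[C:4]=[O:9]`. The step drawn here, read from left to right, is a loss of carbon dioxide from a 1,3,4-oxathiazol-2-one to a nitrile sulfide.

Now the reactant, `CC(C)c1ccc(-[c:8]2[n:5][s:6][c:4](=O)[o:9]2)cc1`, atom by atom. It has a five-membered ring of two carbons, one nitrogen, one sulfur and one oxygen. Going round the ring: C8, N5, S6, C4, O9, and O9 is bonded back to C8. C8 therefore has three neighbours, N5, O9 and the benzene ring. C4 also has three, S6, O9 and the carbonyl oxygen. S6 links N5 to C4, and O9 links C4 to C8.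

Two ring bonds break: C8-O9 and S6-C4. Cutting that pair divides the ring into two pieces, a chain of C8, N5 and S6, and a pair of C4 and O9. The nitrogen-sulfur bond stays in the first piece. The carbonyl oxygen stays on C4. The isopropyl group and the benzene ring hold none of the bonds that change.

On the right stand two molecules. In `CC(C)c1ccc([C:8]#[N+:5][S-:6])cc1`, C8-N5 is drawn as a triple bond, and the chain ends at S6. N5 now bears a formal positive charge and S6 a formal negative charge, with N5 as its one neighbour. In `O=[C:4]=[O:9]`, C4-O9 rises to a double bond, and C4 bears two double-bonded oxygens.

Both barriers count from the reactant at its lowest located minimum, at B3LYP-D3(BJ)/def2-SVP, with geometries and harmonic frequencies of that level, as an ideal gas at 298.15 K and 1 atm; in this class one molecule passes through the saddle point. A Gibbs free energy of activation adds to the electronic barrier the changes in zero-point energy, thermal enthalpy and, times minus the temperature, entropy. A correction of -3.5 kcal/mol leads from 33.5 kcal/mol in electronic energy to 30.0 kcal/mol in free energy. One molecule keeps its translation and nearly all its rotation: the entropy term alone comes to -2.0 kcal/mol. 197 reactions of the class are counted: their median correction is -3.4 kcal/mol, and four of five run from -4.0 kcal/mol to -2.9 kcal/mol; here it lies inside that range. Among these reactions a correction of -3.4 kcal/mol brought the electronic barrier to the one in free energy, within a margin of 0.6 kcal/mol, in at least four cases in five. For this reaction the median correction gives 30.1 kcal/mol, the computed barrier 30.0 kcal/mol: a gap of 0.1 kcal/mol, inside the margin. With the geometries unchanged, a better level, ωB97M-V/def2-TZVP, gives this step an electronic barrier of 41.0 kcal/mol.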